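`C[C:6](=O)[C@:5]1(C(F)F)[CH:2]=[CH:7][CH:9]=[CH:4]1`

The acetyl group and the difluoromethyl group both sit on C5, a ring carbon with no hydrogen. C5 belongs to a five-membered ring, and its neighbours C2 and C4 each carry one hydrogen. C2 is double-bonded to C7, and C4 is double-bonded to C9. The reaction as drawn is `C[C:6](=O)[C@:5]1(C(F)F)[CH:2]=[CH:7][CH:9]=[CH:4]1>>C[C:6](=O)[C@H:2]1[C:5](C(F)F)=[CH:4][CH:9]=[CH:7]1`.

As drawn, from left to right, this step is a [1,5]-sigmatropic shift of an acyl group around a cyclopentadiene ring.

The acetyl group is attached through its carbonyl carbon, C6. The new bond C6-C2 forms and C6-C5 breaks. C5-C4 rises to a double bond, C7-C9 rises to a double bond, C2-C7 drops to a single bond and C9-C4 drops to a single bond.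

What should this shift cost, and what should it release? The forecaster reasoned that an acetyl group should be a good migrator. It reasoned that the carbonyl carbon could take up electron density from the diene at the saddle point, and that this would bring the barrier below that of a methyl group making the same move. The forecaster judged that the difluoromethyl group would slightly weaken the breaking bond. The forecaster argued that the product would spread the two groups over adjacent carbons and would place the difluoromethyl group on an alkene carbon. It concluded that the step should run downhill.

How high is the saddle point? Unless something else is named, an energy here is an electronic energy at ωB97M-V/def2-TZVP on geometries from B3LYP-D3(BJ)/def2-SVP in the gas phase, and a barrier is counted from the reactant at its lowest located minimum. The calculation gives a barrier in electronic energy above the reactant at its lowest located minimum at ωB97M-V/def2-TZVP//B3LYP-D3(BJ)/def2-SVP in the gas phase that comes to 28.4 kcal/mol. The blind forecast of 22.0 kcal/mol for the barrier in electronic energy above the reactant at its lowest located minimum at ωB97M-V/def2-TZVP//B3LYP-D3(BJ)/def2-SVP in the gas phase lies 6.4 kcal/mol under the calculated value.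

What do the other kinds of energy say? The next entry is a barrier in electronic energy with zero-point energy above the reactant at its lowest located minimum at ωB97M-V/def2-TZVP//B3LYP-D3(BJ)/def2-SVP in the gas phase that comes to 27.1 kcal/mol. Enthalpy comes with a barrier in enthalpy above the reactant at its lowest located minimum at ωB97M-V/def2-TZVP//B3LYP-D3(BJ)/def2-SVP in the gas phase that comes to 27.1 kcal/mol. Free energy brings a barrier in free energy (harmonic, 1 atm) above the reactant at its lowest located minimum at ωB97M-V/def2-TZVP//B3LYP-D3(BJ)/def2-SVP in the gas phase that comes to 27.0 kcal/mol. Changing the treatment of the low modes brings a barrier in free energy (low modes after Grimme, 1 atm) above the reactant at its lowest located minimum at ωB97M-V/def2-TZVP//B3LYP-D3(BJ)/def2-SVP in the gas phase that comes to 27.1 kcal/mol.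

What does the standard state do? The standard state of a free energy for a dissolved species is the fixed reference concentration at which that species is counted. The harmonic treatment then shows a barrier in free energy (harmonic, 1 M) above the reactant at its lowest located minimum at ωB97M-V/def2-TZVP//B3LYP-D3(BJ)/def2-SVP in the gas phase that comes to 27.0 kcal/mol. The treatment of the low modes shows a barrier in free energy (low modes after Grimme, 1 M) above the reactant at its lowest located minimum at ωB97M-V/def2-TZVP//B3LYP-D3(BJ)/def2-SVP in the gas phase that comes to 27.1 kcal/mol.

From where is the climb counted? So far the count has started from the reactant at its lowest located minimum. The path itself has a starting point of its own, which gives a barrier in electronic energy above the minimum at the reactant end of the path at ωB97M-V/def2-TZVP//B3LYP-D3(BJ)/def2-SVP in the gas phase that comes to 26.4 kcal/mol.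

Where does the step lead? The path ends with a -2.0 kcal/mol reaction energy in electronic energy between the minima at the two ends of the path at ωB97M-V/def2-TZVP//B3LYP-D3(BJ)/def2-SVP in the gas phase. The geometry level shows a -2.8 kcal/mol reaction energy in electronic energy between the minima at the two ends of the path at B3LYP-D3(BJ)/def2-SVP in the gas phase. The relaxed molecules show a -1.7 kcal/mol reaction energy in electronic energy between the separate, relaxed molecules of the two sides at ωB97M-V/def2-TZVP//B3LYP-D3(BJ)/def2-SVP in the gas phase. The blind forecast of -4.0 kcal/mol for the reaction energy in electronic energy between the separate, relaxed molecules of the two sides at ωB97M-V/def2-TZVP//B3LYP-D3(BJ)/def2-SVP in the gas phase lies 2.3 kcal/mol under the calculated value.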